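`FC(F)(F)C(F)(F)[CH:4]=[CH2:7].Fc1cc(F)cc([C:3](=[O:2])[O:8][OH:5])c1`

Study notes on one step, read from the drawing. C4 and C7 are the two alkene carbons. C4 carries a hydrogen and the pentafluoroethyl group; C7 is a methylene end. On the other partner, C3 sits on a benzene ring with two fluorines and carries two oxygens: O2, drawn as the carbonyl oxygen, and O8, which is joined to O5. O5 carries H5, and that is the one hydrogen on any of these oxygens.

The whole step as drawn: `FC(F)(F)C(F)(F)[CH:4]=[CH2:7].Fc1cc(F)cc([C:3](=[O:2])[O:8][OH:5])c1>>FC(F)(F)C(F)(F)[C@@H:4]1[CH2:7][O:5]1.Fc1cc(F)cc([C:3]([OH:2])=[O:8])c1`.

The step drawn here, read from left to right, is an epoxidation of an alkene by a peracid (the Prilezhaev reaction).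

Now compare the two sides, atom by atom. O5 is bonded to O8 and H5 on the left and to C4 and C7 on the right, so C7-O5 and C4-O5 are new bonds, while O5-O8 and O5-H5 break. The former H5 sits on O2 on the right, so H5-O2 is a new bond too. That makes three bonds that form and two that break. C3 keeps both O2 and O8, yet the double bond has changed partner: C3-O2 drops to a single bond and O8-C3 rises to a double bond. C7-C4 drops to a single bond as well.

Conventions before any numbers: the level is B3LYP-D3(BJ)/def2-SVP in the gas phase and the energies are given in electronic energy, unless something else is named; a barrier is counted from the complex of the two partners, and the bond orders are of Wiberg's kind, in the IAO basis.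

How do the bonds around O5 and H5 stand on the climb? In the calculation, 28% into the stretch of the path in which the bonds change, the electronic energy at B3LYP-D3(BJ)/def2-SVP in the gas phase stands at 17.5 kcal/mol above the complex of the two partners; C7-O5 is 2.25 Å long (bond order 0.15), C4-O5 is 2.18 Å long (0.15), H5-O2 is 1.60 Å long (0.15), O5-H5 is 1.01 Å long (0.70), O5-O8 is 1.64 Å long (0.77).

Where does the transition state lie? The transition state lies at 51% of the stretch of the path in which the bonds change. How high is it? The calculation has a barrier in electronic energy above the complex of the two partners at B3LYP-D3(BJ)/def2-SVP in the gas phase that comes to 22.2 kcal/mol. Alongside it stands a barrier in electronic energy above the complex of the two partners at ωB97M-V/def2-TZVP//B3LYP-D3(BJ)/def2-SVP in the gas phase that comes to 31.8 kcal/mol.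

Which of the two bonds from the alkene carbons to O5 has come further at the transition state? C4-O5 and C7-O5 are about equally far along at the transition state. And how far has the whole set of bonds moved there? The several forming and breaking bonds have made 33% of their change in bond order at the transition state, on average: by that measure (under 40% early, over 60% late) it is early; where it lies on the way, in per cent of the stretch, is another measure.

Do the bonds change together or one after the other? Along the path H5-O2 lags behind O5-O8, and along the path O5-H5 lags behind O5-O8. For H5 itself, along the path H5-O2 and O5-H5 change together. Along the path the bonds change in one stage.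

The bonds to read next are O5-O8 and H5-O2. On the computed path, 97% into the stretch of the path in which the bonds change, the electronic energy at B3LYP-D3(BJ)/def2-SVP in the gas phase stands at 19.6 kcal/mol below the complex of the two partners; C7-O5 is 1.66 Å long (bond order 0.84), C4-O5 is 1.60 Å long (0.85), H5-O2 is 1.00 Å long (0.70), O5-H5 is 1.59 Å long (0.15), O5-O8 is 2.21 Å long (0.04).

The point at 97% of that stretch is not the path's end: its energy stands 37.1 kcal/mol above the minimum at the product end of the path. The calculation gives a -56.7 kcal/mol reaction energy in electronic energy between the minima at the two ends of the path at B3LYP-D3(BJ)/def2-SVP in the gas phase.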